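The opening thought on seeing the structures goes to a carbon that bears two fluorines and to the triple bond it meets: `F[C:6][F:5].FC(F)(F)[C:8]#[C:7]C1CCC1>>FC(F)(F)[C:8]1=[C:7](C2CCC2)[C@@:6]1(F)[F:5]`. The step drawn here, read from left to right, is an addition of a singlet carbene to an alkyne (a cyclopropene forms). Partner A is `F[C:6][F:5]`, which bears F5 and C6, and partner B is `FC(F)(F)[C:8]#[C:7]C1CCC1`, which bears C7 and C8. C8 carries the trifluoromethyl group and C7 the cyclobutyl ring, and on the left of the arrow these two carbons are joined by a triple bond. On the right, C6 is bonded to both C7 and C8, and C8-C7 is drawn as a double bond. The product is drawn with a three-membered ring. Two bonds form, C6-C8 and C6-C7.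

The forecaster pictured C6 adding across the triple bond so that both new bonds would form in one transition state at unequal pace. It reasoned that the carbene would approach side-on, with its empty orbital aimed at the triple bond and the approach tilted toward one alkyne carbon. The forecaster judged the carbene to be stabilized and fairly selective, with fluorine lone pairs feeding its empty orbital. The forecaster concluded that these lone pairs would slow the addition. The trifluoromethyl group on C8 was expected to make that side of the alkyne electron-poor, and the cyclobutyl ring on C7 was expected to act as a weak donor. The forecaster reasoned that electrophilic attack by C6 should begin at C8, since positive character would then sit on C7, where the ring could stabilize it. Negative character near C6 was expected to be held by the fluorines. The forecaster concluded that C6-C8 should be the shorter distance at the transition state and that C6-C7 should be appreciably longer. It reasoned too that the trifluoromethyl group would dampen this electrophilic attack and would add to the barrier. The forecaster expected a strongly exothermic step, and it concluded that the transition state should be early, with both forming bonds long and the alkyne only slightly bent.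

Now the energies. The level is ωB97X-D/def2-SVP//B3LYP-D3(BJ)/def2-SVP in the gas phase and the energies are given in electronic energy, unless something else is named; a barrier is counted from the separated molecules. Between the two ends of the step stands a reaction energy in electronic energy between the separate, relaxed molecules of the two sides at ωB97X-D/def2-SVP//B3LYP-D3(BJ)/def2-SVP in the gas phase that comes to -60.3 kcal/mol. The path runs in one stage. With the saddle point and the minima on both sides kept as optimised at B3LYP-D3(BJ)/def2-SVP, the barrier in electronic energy above the separated molecules in the gas phase comes to 3.6 kcal/mol at B3LYP/6-31G(d), 5.1 kcal/mol at M06-2X/6-311+G(d,p), 6.5 kcal/mol at M06-2X/def2-TZVP and 5.1 kcal/mol at ωB97X-D/def2-SVP. The blind forecast of 14.0 kcal/mol for the barrier in electronic energy above the separated molecules at ωB97X-D/def2-SVP//B3LYP-D3(BJ)/def2-SVP in the gas phase was 8.9 kcal/mol too high.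

Next comes the cost of distorting each partner into its saddle-point shape. The electronic distortion energy of partner A at B3LYP-D3(BJ)/def2-SVP in the gas phase, 0.5 kcal/mol, is smaller than that of partner B, 5.3 kcal/mol. Once distorted, the two partners meet with an electronic interaction energy of -4.8 kcal/mol between the two distorted partners at the transition state at B3LYP-D3(BJ)/def2-SVP in the gas phase.

The geometry of the saddle point comes next. The optimised structure has C6-C8 measuring 2.04 Å at the transition state. The forecast of 2.15 Å for C6-C8 was 0.11 Å too long, which counts as a hit. The same bond ends as C6-C8 measuring 1.45 Å at the product end of the path. For the other forming bond, the saddle point has C6-C7 measuring 2.66 Å at the transition state. The forecast of 2.50 Å for C6-C7 was 0.16 Å too short. This bond ends as C6-C7 measuring 1.46 Å at the product end of the path.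

To follow the electrons, the bond orders are of Wiberg's kind, in the IAO basis and the charges are IAO charges, at B3LYP-D3(BJ)/def2-SVP. The saddle point carries a bond order of 0.35 for C6-C8 at the transition state and a bond order of 0.26 for C6-C7. For the bond between the two alkyne carbons, C8-C7, the calculation has a bond order of 2.44 for C8-C7. On the charges, partner B has given up 0.09 e of charge at the transition state, and partner A has taken up 0.09 e of charge at the transition state. How far have the forming bonds come? C6-C8 has made 34% of its change in bond order at the transition state, and C6-C7 has made 26% of its change in bond order. On average the two forming bonds stand at 30% of their change in bond order, with a synchronicity of 0.87 at the transition state. The blind forecast that the transition state would be early holds: the transition state is early. On the same geometries the more reliable ωB97M-V/def2-TZVP gives this step a barrier of 8.2 kcal/mol and a reaction energy of -50.5 kcal/mol.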